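`CC[C@]1(C)C[C@@H:2]2[CH:3]=[CH:6][C@H:5]1[C:1](=O)[O:4]2`

Notes on this step, starting from the drawing. C1 is a carbonyl carbon bonded to O4 and to C5, and this lactone bridge spans the carbocyclic ring. C5 has a quaternary carbon as its neighbour, and that carbon bears an ethyl and a methyl group. C2 carries O4 and has a ring methylene next to it. C3 and C6 share the one carbon-carbon double bond of the reactant, with C3 attached to C2 and C6 attached to C5.

The step as drawn: `CC[C@]1(C)C[C@@H:2]2[CH:3]=[CH:6][C@H:5]1[C:1](=O)[O:4]2>>O=[C:1]=[O:4].CC[C@]1(C)C[CH:2]=[CH:3][CH:6]=[CH:5]1`.

The step drawn here, read from left to right, is a retro-Diels-Alder loss of carbon dioxide from the bicyclic adduct of a 2-pyrone and an alkene.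

Reading the two sides against each other, two bonds break: C5-C1 and C2-O4. C3-C2 and C5-C6 each rise to a double bond, C6-C3 drops to a single bond, and O4-C1 rises to a double bond.

From the structures one would expect electrons to move around a cyclic array through a single transition state. The forecaster reasoned that the ethyl and methyl groups would give that transition state no help by conjugation. The forecaster expected the opening of the bicyclic frame, the strong double bonds of carbon dioxide and the conjugation in the ring to drive the step. It thought the loss of the ester and of two single bonds would stand against them. It expected the step to run downhill in electronic energy.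

Now for numbers. The setting, unless another is named: electronic energy, ωB97M-V/def2-TZVP//B3LYP-D3(BJ)/def2-SVP, the gas phase, with a barrier measured from the reactant at its lowest located minimum.

The calculation arrives at a barrier that comes to 38.3 kcal/mol in electronic energy above the reactant at its lowest located minimum at ωB97M-V/def2-TZVP//B3LYP-D3(BJ)/def2-SVP in the gas phase.

The blind forecast of 32.0 kcal/mol for the barrier in electronic energy above the reactant at its lowest located minimum at ωB97M-V/def2-TZVP//B3LYP-D3(BJ)/def2-SVP in the gas phase lies 6.3 kcal/mol under the calculated value.

Next question: from where is the climb counted? The reactant end of the path is a minimum of its own. Counting from there yields a barrier that comes to 36.4 kcal/mol in electronic energy above the minimum at the reactant end of the path at ωB97M-V/def2-TZVP//B3LYP-D3(BJ)/def2-SVP in the gas phase.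

Back to the first zero, and on to the level of theory, with the geometries kept fixed. One set of structures, the saddle point and the minima on both sides as optimised at B3LYP-D3(BJ)/def2-SVP, gives a barrier in electronic energy above the reactant at its lowest located minimum in the gas phase of 31.7 kcal/mol at B3LYP-D3(BJ)/def2-SVP, 29.1 kcal/mol at B3LYP-D3(BJ)/def2-TZVP, 40.6 kcal/mol at M06-2X/6-31G(d), 36.8 kcal/mol at PBE0-D3(BJ)/def2-SVP and 38.3 kcal/mol at ωB97M-V/def2-TZVP.

Take the shifts one at a time, each against the level that made the geometries. From B3LYP-D3(BJ)/def2-SVP to B3LYP-D3(BJ)/def2-TZVP//B3LYP-D3(BJ)/def2-SVP the barrier, counted from the reactant at its lowest located minimum, falls by 2.6 kcal/mol; both barriers are in electronic energy in the gas phase. Next, from B3LYP-D3(BJ)/def2-SVP to PBE0-D3(BJ)/def2-SVP//B3LYP-D3(BJ)/def2-SVP the barrier, counted from the reactant at its lowest located minimum, rises by 5.1 kcal/mol; both barriers are in electronic energy in the gas phase. Finally, from B3LYP-D3(BJ)/def2-SVP to M06-2X/6-31G(d)//B3LYP-D3(BJ)/def2-SVP the barrier, counted from the reactant at its lowest located minimum, rises by 8.9 kcal/mol; both barriers are in electronic energy in the gas phase.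

Last question for these notes: where does the step lead?

The path ends show a reaction energy of -6.8 kcal/mol in electronic energy between the minima at the two ends of the path at ωB97M-V/def2-TZVP//B3LYP-D3(BJ)/def2-SVP in the gas phase.

The same ends give a reaction energy of -10.0 kcal/mol in electronic energy between the minima at the two ends of the path at B3LYP-D3(BJ)/def2-SVP in the gas phase.

The separated molecules show a reaction energy of -1.0 kcal/mol in electronic energy between the separate, relaxed molecules of the two sides at ωB97M-V/def2-TZVP//B3LYP-D3(BJ)/def2-SVP in the gas phase.

The blind forecast of -15.0 kcal/mol for the reaction energy in electronic energy between the separate, relaxed molecules of the two sides at ωB97M-V/def2-TZVP//B3LYP-D3(BJ)/def2-SVP in the gas phase lies 14.0 kcal/mol under the calculated value.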